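What happens along the path when this sulfonyl azide meets this alkyne?

Good question, and we can begin with what the drawing itself tells us. The azide is `CS(=O)(=O)[N:7]=[N+:8]=[N-:1]`. Sulfur carries a methyl group and two oxygens, and that sulfonyl group sits on N7. N8 stands in the middle of the nitrogen chain with a formal plus charge, and N1 is the end of the chain, with a formal minus charge. The alkyne is `COC(=O)OC[C:5]#[CH:3]`. C3 is its terminal carbon and carries a hydrogen. C5, the other carbon of the triple bond, carries a methylene group, and that methylene group is joined through oxygen to a carbonate group with a methoxy group on its other side. The product is `COC(=O)OC[c:5]1[n:1][n:8][n:7](S(C)(=O)=O)[cH:3]1`, and it holds a five-membered ring. In that ring the sulfonyl group is still on N7, the methylene group is still on C5, and C3 still has its hydrogen.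

Set the two sides against each other and two new bonds have to form: N7-C3 joins the sulfonyl-bearing nitrogen to the terminal carbon, and N1-C5 joins the end nitrogen to the other alkyne carbon. N7-N8 and N8-N1 are drawn as double bonds in the azide, C3-C5 is drawn as a triple bond in the alkyne, and the same atoms stand in the new ring. As drawn, from left to right, this step is a 1,3-dipolar cycloaddition of an azide to an alkyne.

Now we can walk along the path. Unless something else is named, an energy here is an electronic energy at B3LYP-D3(BJ)/def2-SVP in the gas phase and a barrier is counted from the complex of the two partners. By bond order is meant the Wiberg bond order in the IAO basis, by charge the IAO charge. Look at the pairs N7 and C3, and N1 and C5: the point at 3% of the stretch of the path in which the bonds change has an electronic energy at B3LYP-D3(BJ)/def2-SVP in the gas phase of 13.8 kcal/mol above the complex of the two partners, with 2.41 Å for N7-C3 (bond order 0.08), 2.52 Å for N1-C5 (0.07).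

Where does the transition state lie? The transition state comes at 29% of the stretch of the path in which the bonds change. How high is it? The calculation finds a barrier that comes to 20.5 kcal/mol above the complex of the two partners, in electronic energy at B3LYP-D3(BJ)/def2-SVP in the gas phase, and beside it stands a barrier that comes to 22.8 kcal/mol above the complex of the two partners, in electronic energy at ωB97M-V/def2-TZVP//B3LYP-D3(BJ)/def2-SVP in the gas phase. And how far have the two forming bonds come at that transition state? At the transition state the two forming bonds stand, on average, at 23% of their change in bond order; under 40% counts as early and over 60% as late, so it is early; the per cent of the stretch measures something else, the place on the way. Along the path the bonds change in one stage.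

Turn to N7-C3 and N1-C5 once more: the point at 96% of the stretch of the path in which the bonds change has an electronic energy at B3LYP-D3(BJ)/def2-SVP in the gas phase of 43.9 kcal/mol below the complex of the two partners, with 1.43 Å for N7-C3 (bond order 1.16), 1.43 Å for N1-C5 (1.20). The path goes on beyond the point at 96% of that stretch: the energy there is still 17.6 kcal/mol above the minimum at the product end of the path. The computed result for the whole step is a -61.5 kcal/mol reaction energy between the minima at the two ends of the path, in electronic energy at B3LYP-D3(BJ)/def2-SVP in the gas phase.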